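Note to self on this step. What the forecaster could see: the structures, the bonds that change, the level and the medium. What it could not see: any number of the calculation. The reaction as drawn is `CO/[CH:3]=[CH:7]\[CH:4]=[CH2:2].[CH2:5]=[CH2:9]>>CO[C@H:3]1[CH:7]=[CH:4][CH2:2][CH2:5][CH2:9]1`.

As drawn, from left to right, this step is a Diels-Alder reaction.

Partner A is `[CH2:2]=[CH:4]/[CH:7]=[CH:3]\OC`, which bears C2, C3, C4 and C7, and partner B is `[CH2:5]=[CH2:9]`, which bears C5 and C9.

Reading the drawing first: the four-carbon chain runs C3, C7, C4, C2, with the methoxy group on C3 and a bare methylene end at C2. C2-C5 forms and C3-C9 forms, so a six-membered ring closes. C4-C7 rises to a double bond, while C2-C4, C7-C3 and C5-C9 each drop to a single bond.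

The forecaster reasoned that the methoxy group would lift the filled orbital of partner A and give some acceleration. The forecaster judged that this help would be limited, with no accepting group on partner B. It reasoned that the inner placing of the methoxy group would push the barrier back up. The forecaster assumed a large entropic cost for bringing the two molecules together. The forecaster concluded that the barrier would sit somewhat above that of the parent case.

On the geometry, the forecaster expected the two new bonds to be unequal. It reasoned that C3 would develop partial positive character with help from the oxygen, so that C3-C9 would stay the longer of the two. The forecaster expected C2-C5 to be the tighter bond. The forecaster pictured both bonds as still long and the double bonds of partner A as only partly shifted, and it concluded that the transition state would be central.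

Now the calculation, starting with its ground rules: here the level is ωB97M-V/def2-TZVP//B3LYP-D3(BJ)/def2-SVP in the gas phase, energies are told in free energy (harmonic, 1 atm) and a barrier is measured from the separated molecules, save where something else is named. The frontier orbitals of the separate partners come next. The gap from the HOMO of partner B to the LUMO of partner A at B3LYP-D3(BJ)/def2-SVP, 7.0 eV, is larger than the gap from the HOMO of partner A to the LUMO of partner B at B3LYP-D3(BJ)/def2-SVP, 5.7 eV. For the two ends of the step, the calculation has a reaction energy of -26.0 kcal/mol at ωB97M-V/def2-TZVP//B3LYP-D3(BJ)/def2-SVP in the gas phase, in free energy (harmonic, 1 atm), between the separate, relaxed molecules of the two sides.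

Next, the distortion of each partner and the interaction between them: the 22.5 kcal/mol of electronic energy to distort partner A, the 9.5 kcal/mol of electronic energy to distort partner B and the electronic interaction energy of -12.3 kcal/mol between them add up to the barrier of 19.7 kcal/mol in electronic energy above the separated molecules at B3LYP-D3(BJ)/def2-SVP in the gas phase. The calculation gives a 40.3 kcal/mol barrier at ωB97M-V/def2-TZVP//B3LYP-D3(BJ)/def2-SVP in the gas phase, in free energy (harmonic, 1 atm), above the separated molecules. The blind forecast of 32.0 kcal/mol for the barrier in free energy (harmonic, 1 atm) above the separated molecules at ωB97M-V/def2-TZVP//B3LYP-D3(BJ)/def2-SVP in the gas phase lies 8.3 kcal/mol under the calculated value.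

On to the saddle point itself, one new bond at a time. The optimised structure has C2-C5 at 2.22 Å at the transition state. The forecast of 2.15 Å for C2-C5 is 0.07 Å shorter than the calculated value and counts as a hit. The partner bond on the methoxy side stands with C3-C9 at 2.27 Å. The forecast of 2.35 Å for C3-C9 is 0.08 Å longer than the calculated value and counts as a hit.

How far have the bonds come at that point? The bond orders are of Wiberg's kind, in the IAO basis and the charges are IAO charges, at B3LYP-D3(BJ)/def2-SVP. The new bonds carry a C2-C5 bond order of 0.39 at the transition state and a C3-C9 bond order of 0.35. Along the chain of partner A the computed structure has a C2-C4 bond order of 1.48, a C4-C7 bond order of 1.41 and a C7-C3 bond order of 1.41. Partner B keeps a C5-C9 bond order of 1.54. Put as progress, C2-C5 has covered 39% of the way to its product bond order, and C3-C9 has covered 35% of the way to its product bond order. The two forming bonds have made 37% of their change in bond order on average. At the transition state, C2-C5 and C3-C9 are about equally far along. The path has a single stage.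

The blind forecast that the transition state would be central does not hold: this is an early transition state.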